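Question: how does the reaction `CO/[CH:4]=[CH:3]/[CH:9]=[O:5].C/[CH:1]=[CH:6]\C>>CO[C@@H:4]1[CH:3]=[CH:9][O:5][C@H:6](C)[C@@H:1]1C` run, bond by bond, from its two partners to the ring?

In `CO/[CH:4]=[CH:3]/[CH:9]=[O:5]` a methoxy group sits on C4, which is double-bonded to C3. C3 is joined to C9, and C9 carries the carbonyl oxygen O5 and one hydrogen. In `C/[CH:1]=[CH:6]\C` the double bond joins C1 and C6, and each of these carbons bears one methyl group. The product `CO[C@@H:4]1[CH:3]=[CH:9][O:5][C@H:6](C)[C@@H:1]1C` holds a six-membered ring with one oxygen in it. Two bonds form, C4-C1 and O5-C6. C3-C9 rises to a double bond. C4-C3 drops to a single bond, C9-O5 drops to a single bond and C1-C6 drops to a single bond. As drawn, from left to right, this step is a hetero-Diels-Alder reaction of a heterodiene with an alkene.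

The forecaster reasoned that the empty orbital of the carbonyl partner had its largest lobe at C4. It reasoned that O5 was less able to bond early to a neutral alkene. So C4-C1 should change before O5-C6. The forecaster thought that the methoxy group on C4 gave electron density to the diene and made C4 less electrophilic. The methyl groups on C1 and C6 should add only mild donor character to the alkene. A poorer match of the partners should raise the barrier. No intermediate was expected, since both bonds should develop through a single saddle. The transition state should sit roughly midway along the path.

Here the level is B3LYP-D3(BJ)/def2-SVP in the gas phase, energies are told in electronic energy and a barrier is measured from the complex of the two partners, save where something else is named. By bond order is meant the Wiberg bond order in the IAO basis.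

The atoms to watch are C4, C1, O5 and C6: 2% of the way along the stretch of the path in which the bonds change, the electronic energy at B3LYP-D3(BJ)/def2-SVP in the gas phase lies 10.4 kcal/mol above the complex of the two partners; C4-C1 measures 2.61 Å (bond order 0.06), O5-C6 measures 2.52 Å (0.04).

Where does the transition state lie? The transition state comes at 53% of the stretch of the path in which the bonds change. The blind forecast that the transition state would be central holds: at the transition state the two forming bonds stand, on average, at 43% of their change in bond order; under 40% counts as early and over 60% as late, so it is central; the per cent of the stretch measures something else, the place on the way.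

How high is the barrier? The calculation gives a 29.1 kcal/mol barrier above the complex of the two partners, in electronic energy at ωB97M-V/def2-TZVP//B3LYP-D3(BJ)/def2-SVP in the gas phase. The path's own profile has a 25.7 kcal/mol barrier above the complex of the two partners, in electronic energy at B3LYP-D3(BJ)/def2-SVP in the gas phase. Concerning the height of the climb, the blind forecast of 29.0 kcal/mol for the barrier in electronic energy above the complex of the two partners at B3LYP-D3(BJ)/def2-SVP in the gas phase was 3.3 kcal/mol too high.

Do the two forming bonds change together or one after the other? C4-C1 has made half of its change by 54% of the stretch of the path in which the bonds change, and O5-C6 has made half of its change by 61% of that stretch. As for the sequence, the blind forecast that C4-C1 would change before O5-C6 along the path has the numbers leaning in its favour: they put C4-C1 ahead, though not by enough on every measure for a firm call.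

How many stages does the path have? The forecast that the path would run in one stage holds: the path runs in one stage.

Then C4-C1 and O5-C6 come back into view: 97% of the way along the stretch of the path in which the bonds change, the electronic energy at B3LYP-D3(BJ)/def2-SVP in the gas phase lies 1.9 kcal/mol below the complex of the two partners; C4-C1 measures 1.62 Å (bond order 0.92), O5-C6 measures 1.60 Å (0.83). The point at 97% of that stretch is not the path's end: its energy stands 15.9 kcal/mol above the minimum at the product end of the path. The whole step comes with a reaction energy that comes to -17.8 kcal/mol between the minima at the two ends of the path, in electronic energy at B3LYP-D3(BJ)/def2-SVP in the gas phase.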